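`c1ccc(O/[C:9]([CH3:2])=[CH:6]/[CH:5]=[O:4])cc1`

H2-O4 has to form and H2-C2 has to break. I write the step down to keep both in view: `c1ccc(O/[C:9]([CH3:2])=[CH:6]/[CH:5]=[O:4])cc1>>c1ccc(O[C:9](=[CH2:2])/[CH:6]=[CH:5]\[OH:4])cc1`. The step drawn here, read from left to right, is a [1,5] sigmatropic shift of hydrogen from a methyl group, cis to the carbonyl group, to the oxygen of an enone or enal, giving a dienol.

I start at the left. H2 is on C2, the methyl carbon. C2 is joined to C9, which also carries the phenoxy oxygen. C9 is double-bonded to C6, C6 is joined to C5, and C5 is double-bonded to O4. So the chain runs C2, C9, C6, C5, O4, and H2 has to pass from one end of it to the other. Now the right side. C2-C9 rises to a double bond. C9-C6 drops to a single bond. C6-C5 rises to a double bond. C5-O4 drops to a single bond. O4 ends up as a hydroxyl oxygen holding the former H2. The phenoxy group stays on C9.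

I take the saddle point and the minima on both sides as optimised at B3LYP-D3(BJ)/def2-SVP in the gas phase. Every other level here is a single point on those structures. How high is the barrier at the level that found them? What do the other levels give for this saddle point? What does the reaction energy come to at each? How far does each barrier lie from the reference? I leave these open and take them in turn.

I fix the convention now: unless the sentence names something else, read every energy as electronic energy at B3LYP-D3(BJ)/def2-SVP in the gas phase and every barrier as measured from the reactant at its lowest located minimum.

The level that found the structures has a 27.4 kcal/mol barrier at B3LYP-D3(BJ)/def2-SVP in the gas phase, in electronic energy, above the reactant at its lowest located minimum. Next comes the same functional and basis set, with the dispersion term taken off. That single point gives a 28.0 kcal/mol barrier at B3LYP/def2-SVP//B3LYP-D3(BJ)/def2-SVP in the gas phase, in electronic energy, above the reactant at its lowest located minimum. Then I take another functional on the same basis set. Here the calculation has a 25.8 kcal/mol barrier at PBE0-D3(BJ)/def2-SVP//B3LYP-D3(BJ)/def2-SVP in the gas phase, in electronic energy, above the reactant at its lowest located minimum. Last comes a different functional with a different basis set. That single point comes to a 29.0 kcal/mol barrier at ωB97M-V/def2-TZVP//B3LYP-D3(BJ)/def2-SVP in the gas phase, in electronic energy, above the reactant at its lowest located minimum.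

Now the product end of the step, the dienol, in the same order of levels. The level of the structures gives a 9.3 kcal/mol reaction energy at B3LYP-D3(BJ)/def2-SVP in the gas phase, in electronic energy, between the reactant and the product, each at its lowest located minimum. The single point with the dispersion term taken off gives a 9.6 kcal/mol reaction energy at B3LYP/def2-SVP//B3LYP-D3(BJ)/def2-SVP in the gas phase, in electronic energy, between the reactant and the product, each at its lowest located minimum. The second functional has a 9.0 kcal/mol reaction energy at PBE0-D3(BJ)/def2-SVP//B3LYP-D3(BJ)/def2-SVP in the gas phase, in electronic energy, between the reactant and the product, each at its lowest located minimum. The last level has a 9.1 kcal/mol reaction energy at ωB97M-V/def2-TZVP//B3LYP-D3(BJ)/def2-SVP in the gas phase, in electronic energy, between the reactant and the product, each at its lowest located minimum.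

Now the shifts in the barrier, level by level. What does the dispersion term do? At B3LYP-D3(BJ)/def2-SVP, in electronic energy, the D3(BJ) dispersion term moves the barrier, counted from the reactant at its lowest located minimum, by 0.6 kcal/mol: the two values count as about the same. Next, the second functional. With B3LYP-D3(BJ)/def2-SVP as the reference, PBE0-D3(BJ)/def2-SVP//B3LYP-D3(BJ)/def2-SVP gives a barrier, counted from the reactant at its lowest located minimum, that is 1.6 kcal/mol lower, in electronic energy in the gas phase. And the last level, with its other basis set? With B3LYP-D3(BJ)/def2-SVP as the reference, ωB97M-V/def2-TZVP//B3LYP-D3(BJ)/def2-SVP gives a barrier, counted from the reactant at its lowest located minimum, that is 1.6 kcal/mol higher, in electronic energy in the gas phase.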